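The ethyl member: `C[C:2](C)=[O+:4][O-:7].CC[OH:1]>>CC[O:1][C:2](C)(C)[O:4][OH:7]`. The hydrogen member: `C[C:2](C)=[O+:4][O-:7].[OH2:1]>>C[C:2](C)([O:4][OH:7])[OH:1]`. The two reactions shown share their class: either one, taken from left to right as drawn, is an addition of the O-H bond of a single water or alcohol molecule across a carbonyl oxide, computed in the gas phase.

The one change is the group on O1: an ethyl group in the ethyl member, a hydrogen in the hydrogen member. On the left-hand side of the ethyl member stand the carbonyl oxide and ethanol; on that of the hydrogen member, the same carbonyl oxide and water. In the carbonyl oxide, C2 is double-bonded to O4, and O4, with a positive formal charge, is joined to O7, with a negative one. Each right-hand side is one neutral molecule holding the chain O1-C2-O4-O7-H1. The bond changes are common to the two members: C2-O1 and O7-H1 are new bonds, O1-H1 is lost, and C2-O4 drops to a single bond. The changed group sits on O1, an atom whose bonds change, on each side: on the left O1 also holds H1, and on the right it also holds C2.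

Reaction energies are ranked with their signs, the more negative being the lower, and not ranked at 1.0 kcal/mol or less apart; one definition serves both members: right-hand side less left-hand side, taken between the separate, relaxed molecules of the two sides; gas phase and electronic energy are common to the four reaction energies; reactants and products keep the structures optimised at B3LYP-D3(BJ)/def2-SVP, at whichever level their energy is computed. At B3LYP-D3(BJ)/def2-SVP the reaction energy of the ethyl member is -43.3 kcal/mol and that of the hydrogen member -44.1 kcal/mol: too close to call, the difference being 0.8 kcal/mol. Taken at ωB97M-V/def2-TZVP, the reaction energy is -43.8 kcal/mol in the ethyl member's case and -42.4 kcal/mol in the hydrogen member's; the difference comes to 1.4 kcal/mol, and the lower value belongs to the ethyl member. Subtracting the ethyl member's reaction energy from the hydrogen member's gives the energy of a formal exchange: the hydrogen member's reaction forwards, the ethyl member's backwards. The step from B3LYP-D3(BJ)/def2-SVP to ωB97M-V/def2-TZVP changes the reaction energy of the ethyl member by -0.5 kcal/mol and that of the hydrogen member by +1.7 kcal/mol; with its sign, the difference is -0.8 kcal/mol before and +1.4 kcal/mol after the change, 2.2 kcal/mol apart. The count for this class covers 156 pairs built from 119 reactions: the median sizes are 1.4 kcal/mol for the shift of a reaction energy and 1.1 kcal/mol for the change of a difference; in eight pairs out of ten the change stays at 1.8 kcal/mol or less; a lower member is named at B3LYP-D3(BJ)/def2-SVP in 99 pairs; at ωB97M-V/def2-TZVP that member stays lower in 85, gives way in 1, and the call is too close in 13; this pair is one of the pairs counted for the class. For one more pair from the class, the difference at B3LYP-D3(BJ)/def2-SVP serves as the estimate at ωB97M-V/def2-TZVP, to within 1.8 kcal/mol eight times out of ten; in 85 of the 99 ranked pairs the lower member stays the same; for a single reaction energy the median shift is 1.4 kcal/mol: above a difference's 1.1 kcal/mol, yet under twice that; what is measured is the change of level, not the error of either level. For this pair the rule is off by 2.2 kcal/mol, a miss outside the 1.8 kcal/mol that covers eight pairs in ten; no ranking can be given at B3LYP-D3(BJ)/def2-SVP; at ωB97M-V/def2-TZVP the ethyl member is the lower.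

How often such an estimate holds was counted on some computed cases of the class; for further cases it may hold less often.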